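Which bonds have to be made and which broken in `Br[c:1]1[cH:2][cH:6]o[cH:4]1.CO/[CH:3]=[CH:7]/C=O>>CO[C@H:3]1[C@@H:6]2O[C@@H:4]([C:1](Br)=[CH:2]2)[C@@H:7]1C=O`? The step drawn here, read from left to right, is a Diels-Alder reaction. Two bonds form, C6-C3 and C4-C7, and you will find no bond that breaks. C3-C7 drops to a single bond, and so do C6-C2 and C1-C4, while C2-C1 rises to a double bond.

What are the two molecules that carry these atoms? One is a furan, a five-membered ring of four carbons and one oxygen. The oxygen links C4 and C6, C1 bears a bromine, and C2, C4 and C6 each bear a hydrogen. Its diene runs through C4, C1, C2 and C6. The other molecule is an open chain with one carbon-carbon double bond, C3-C7. C3 bears a methoxy group and a hydrogen, C7 bears an aldehyde group and a hydrogen, and these two groups stand trans across that double bond as drawn.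

Which ends meet? The methoxy-bearing C3 joins C6, the ring carbon beside the hydrogen-bearing C2. The aldehyde-bearing C7 joins C4, the ring carbon beside the bromine-bearing C1.

And what is new in the product? You now have a six-membered carbon ring, made up of C3, C6, C2, C1, C4 and C7, with the oxygen as a bridge between C6 and C4. The bromine sits on the new double bond at C1, and C3, C4, C6 and C7 each hold one hydrogen and four single bonds. At the saddle point the reacting atoms form a ring of six atoms, and the shape there is exo, with the aldehyde's carbonyl group s-cis to the reacting C3-C7 double bond.

Geometries from B3LYP-D3(BJ)/def2-SVP; on them electronic energies in the gas phase, barriers from the separated molecules. The barrier of this step: 27.2 kcal/mol at M06-2X/def2-TZVP; 26.7 kcal/mol at ωB97M-V/def2-TZVP; the move, -0.5 kcal/mol. That move has a median of +0.7 kcal/mol in its class (3,831 steps computed alike) and runs from -0.2 kcal/mol to +1.2 kcal/mol in eight of ten: this step lies under the lower end of that span. What to allow for on a next step of this class computed alike: 0.9 kcal/mol around the barrier at M06-2X/def2-TZVP with the class's median added, as in eight of ten or more of these steps. For this step the sum did not come within the allowance: 27.9 kcal/mol, 1.2 kcal/mol from its barrier at ωB97M-V/def2-TZVP.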